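`Cl/[CH:8]=[CH:6]/[CH:1]=[CH2:9].CC(C)[CH:4]=[O:7]>>CC(C)[C@H:4]1[CH2:9][CH:1]=[CH:6][C@H:8](Cl)[O:7]1`

As drawn, an open chain of four carbon atoms with two double bonds and a chlorine atom at one end meets an aldehyde that bears an isopropyl group. Two bonds form, C9-C4 and C8-O7, and the product is a ring of six atoms with one oxygen atom in it.

By name, partner A is `[CH2:9]=[CH:1]/[CH:6]=[CH:8]/Cl`, which bears C1, C6, C8 and C9, and partner B is `CC(C)[CH:4]=[O:7]`, which bears C4 and O7. In the calculation the reactant end of the path is one complex in which the two partners lie side by side.

The Wiberg bond orders (IAO basis, at B3LYP-D3(BJ)/def2-SVP) of the bonds that change, each at the reactant end of the path, at the transition state and at the product end: C9-C4 0.01, 0.50, 1.00; C8-O7 0.01, 0.32, 1.06; C1-C6 1.10, 1.43, 1.89; C9-C1 1.89, 1.39, 1.03; C6-C8 1.82, 1.43, 1.03; C4-O7 1.90, 1.42, 0.91.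

C9-C4 joins the methylene end of the chain to the carbonyl carbon, and C8-O7 joins the carbon that bears chlorine to the carbonyl oxygen. Between these two, of the bonds that form or break, C9-C4, which forms, has come furthest at the transition state, 50% of its change in bond order, and C8-O7, which forms, least, 30%.

The chain of partner A and the carbonyl group of partner B both change shape on the way, and to reach its shape at the transition state partner A needs 25.9 kcal/mol of electronic energy and partner B 16.3 kcal/mol at B3LYP-D3(BJ)/def2-SVP in the gas phase: the larger part of the distortion is partner A's. Beside this cost the calculation finds an electronic interaction energy of -20.3 kcal/mol between the two distorted partners at the transition state at B3LYP-D3(BJ)/def2-SVP in the gas phase.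

Again reactant end, transition state, product end of the path: the labelled atoms' IAO charges, at B3LYP-D3(BJ)/def2-SVP, in e: C9 -0.29, -0.29, -0.26; C1 -0.13, -0.08, -0.12; C6 -0.16, -0.18, -0.17; C8 -0.14, -0.01, 0.12; C4 0.28, 0.16, 0.10; O7 -0.39, -0.46, -0.36.

C4 is the carbonyl carbon, with the isopropyl group next to it, and on the way to the transition state C4 has become more negative by 0.12 e: the largest such shift among the labelled atoms.

C8 is the chain carbon that carries the chlorine atom, with C6 as its neighbour, and on the way to the transition state C8 has become more positive by 0.13 e: the largest such shift among the labelled atoms.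

The Wiberg orders of an atom's own changing bonds, summed at the reactant end of the path, then at the transition state, then at the product end: C4 (C9-C4 and C4-O7): 1.91, 1.92, 1.91, with less than 0.10 between the three; C8 (C8-O7 and C6-C8): 1.83, 1.75, 2.09, with a value at the transition state that is neither its lowest nor its highest by as much as 0.10.

For the exo approach, in which the reacting atoms form a ring of six atoms, the computed climb is a barrier of 26.5 kcal/mol in electronic energy above the separated molecules at ωB97M-V/def2-TZVP//B3LYP-D3(BJ)/def2-SVP in the gas phase.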